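From `O=[C:11]1[C@H:4]2[CH:10]=[CH:2][C@@:7](C(F)(F)F)([O:6]1)[C:9](C(F)(F)F)=[CH:8]2>>O=[C:11]=[O:6].FC(F)(F)[c:7]1[cH:2][cH:10][cH:4][cH:8][c:9]1C(F)(F)F` one reads the bonds at stake: C4-C11 and C7-O6 have to break, and no bond has to be made between atoms that start apart. In the reactant, C4 and C7 are the two bridgeheads of a bicyclic frame. Three bridges join them: C10 and C2 with their double bond, C8 and C9 with theirs, and the lactone link of C11 and O6, with the carbonyl oxygen on C11. C7 and C9 are neighbours, and each carries a trifluoromethyl group. With both bonds broken, the bridge of C11 and O6 leaves as carbon dioxide, O6-C11 rises to a double bond, and the remaining carbons make up a benzene ring that keeps both trifluoromethyl groups. As drawn, from left to right, this step is a retro-Diels-Alder loss of carbon dioxide from the bicyclic adduct of a 2-pyrone and an alkyne.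

What does it cost to reach the saddle point between these two ends? Which number stands for that cost, given that one saddle point can be quoted in several ways? How far does that number move when the geometries stay as they are and only the method that evaluates the energy changes? And where does the step lead?

Any answer needs a convention: energies are given in electronic energy at ωB97M-V/def2-TZVP//B3LYP-D3(BJ)/def2-SVP in the gas phase, unless something else is named, and a barrier is counted from the reactant at its lowest located minimum. For this saddle point the calculation finds a 20.9 kcal/mol barrier in electronic energy above the reactant at its lowest located minimum at ωB97M-V/def2-TZVP//B3LYP-D3(BJ)/def2-SVP in the gas phase.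

The same saddle point carries other figures as well, each correct for its own method. Side by side, on the geometries optimised at B3LYP-D3(BJ)/def2-SVP, the saddle point's and those of the minima on both sides, the barrier in electronic energy above the reactant at its lowest located minimum in the gas phase comes to 15.8 kcal/mol at B3LYP-D3(BJ)/def2-SVP, 15.1 kcal/mol at B3LYP/6-31G(d), 21.8 kcal/mol at M06-2X/6-31G(d), 19.6 kcal/mol at ωB97X-D/def2-TZVP and 20.9 kcal/mol at ωB97M-V/def2-TZVP. Each of these can also be read against the method that produced the geometries. Taking the comparisons one at a time, going from B3LYP-D3(BJ)/def2-SVP to B3LYP/6-31G(d)//B3LYP-D3(BJ)/def2-SVP, in electronic energy in the gas phase, moves the barrier, counted from the reactant at its lowest located minimum, by 0.7 kcal/mol, which counts as about the same. In the second comparison, going from B3LYP-D3(BJ)/def2-SVP to M06-2X/6-31G(d)//B3LYP-D3(BJ)/def2-SVP, in electronic energy in the gas phase, raises the barrier, counted from the reactant at its lowest located minimum, by 6.0 kcal/mol. In the third, going from B3LYP-D3(BJ)/def2-SVP to ωB97X-D/def2-TZVP//B3LYP-D3(BJ)/def2-SVP, in electronic energy in the gas phase, raises the barrier, counted from the reactant at its lowest located minimum, by 3.8 kcal/mol. These shifts are differences on fixed geometries, and the question of which figure stands closest to the truth remains open in this account.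

There remains the far end of the path. The step shows a -55.1 kcal/mol reaction energy in electronic energy between the minima at the two ends of the path at B3LYP-D3(BJ)/def2-SVP in the gas phase. The step has a -48.7 kcal/mol reaction energy in electronic energy between the minima at the two ends of the path at ωB97M-V/def2-TZVP//B3LYP-D3(BJ)/def2-SVP in the gas phase.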